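`C/[N:6]=[N+:2](\C)[N-:3]C(=O)CC#N.CS[C:1]#[CH:8]>>CS[C:1]1=[CH:8][N:6](C)[N:2](C)[N:3]1C(=O)CC#N`

`C/[N:6]=[N+:2](\C)[N-:3]C(=O)CC#N.C[C:1]#[CH:8]>>C[N:6]1[N:2](C)[N:3](C(=O)CC#N)[C:1](C)=[CH:8]1`

The pair shown is made of two reactions of a single class: each time, from left to right as drawn, a 1,3-dipolar cycloaddition of an azimine to an alkyne.

Both reactions start from the same azimine, a chain of three nitrogens, N6, N2 and N3, with a methyl group on N6, a methyl group on N2 and a cyanoacetyl group on N3. As drawn, N2 carries the plus charge, N3 carries the minus charge, and N6-N2 is a double bond. Next to the azimine on the left-hand side stands a terminal alkyne, with C1 triply bonded to C8 and a hydrogen on C8. The right-hand side of each reaction is one neutral five-membered ring made of C1, C8, N6, N2 and N3. That ring has two bonds the left-hand side lacks: N6-C8 and N3-C1. N6-N2 drops to a single bond, and C8-C1 is drawn double in the ring. No bond is lost outright, and no atom leaves. The one changed group sits on C1, an atom whose bonds change, on both sides of the arrow. In the methylthio member it is a methylthio group, joined to C1 through sulfur. In the methyl member it is a methyl group, joined to C1 through carbon.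

At neither level is a structure relaxed again: reactants and products stand as optimised at B3LYP-D3(BJ)/def2-SVP; reaction energies are ranked with their signs, the more negative being the lower, and not ranked at 1.0 kcal/mol or less apart; right-hand side less left-hand side, taken between the separate, relaxed molecules of the two sides: that is either member's reaction energy; only the level changes; the reaction energies stay electronic and in the gas phase.

Taken at B3LYP/def2-SVP, the reaction energy is -54.7 kcal/mol in the methylthio member's case and -55.6 kcal/mol in the methyl member's; the two differ by 0.9 kcal/mol: too close to call.

For the reaction energy at B3LYP-D3(BJ)/def2-SVP the calculation returns -65.0 kcal/mol for the methylthio member and -61.9 kcal/mol for the methyl member: the methylthio member is lower in reaction energy by 3.1 kcal/mol.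

Subtracting the methylthio member's reaction energy from the methyl member's gives the energy of a formal exchange: the methyl member's reaction forwards, the methylthio member's backwards.

As the level changes, the methylthio member's reaction energy shifts by -10.3 kcal/mol, the methyl member's by -6.3 kcal/mol; with its sign, the difference is -0.9 kcal/mol before and +3.1 kcal/mol after the change, 4.0 kcal/mol apart.

In this class, where 590 pairs of 390 reactions are counted, this change of level shifts a reaction energy by 8.0 kcal/mol and the difference within a pair by 0.5 kcal/mol, median sizes; in eight pairs out of ten the difference changes by at most 0.9 kcal/mol; a lower member can be named at B3LYP/def2-SVP in 477 pairs: at B3LYP-D3(BJ)/def2-SVP the same member is lower in 439, the other in none, and the call is too close in 38; this pair is one of the pairs counted for the class.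

Looking ahead to the next pair of this class, take the difference at B3LYP-D3(BJ)/def2-SVP to be its value at B3LYP/def2-SVP: within 0.9 kcal/mol of that value eight times out of ten; in 439 of the 477 ranked pairs the lower member stays the same; for a single reaction energy the median shift is 8.0 kcal/mol: at least twice a difference's 0.5 kcal/mol; the 0.9 kcal/mol reflects how the differences scatter, not how accurate either level is.

In this pair the difference changes by 4.0 kcal/mol, outside the rule's 0.9 kcal/mol; no ranking can be given at B3LYP/def2-SVP; at B3LYP-D3(BJ)/def2-SVP the methylthio member is the lower.

How often such an estimate holds was counted on some computed cases of the class; for further cases it may hold less often.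

On the same geometries the more reliable ωB97M-V/def2-TZVP gives reaction energies of -62.0 kcal/mol for the methylthio member and -60.6 kcal/mol for the methyl member.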